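`Cl/[CH:1]=[CH:5]\[O:4][CH2:3][CH:6]=[CH2:2]>>Cl[C@H:1]([CH2:2][CH:6]=[CH2:3])[CH:5]=[O:4]`

`CC/[CH:1]=[CH:5]\[O:4][CH2:3][CH:6]=[CH2:2]>>CC[C@@H:1]([CH2:2][CH:6]=[CH2:3])[CH:5]=[O:4]`

The pair shown is made of two reactions of a single class: from left to right as drawn, a Claisen-type [3,3]-sigmatropic rearrangement of an allyl vinyl or allyl aryl ether, sulfide or amine each time.

One group separates the two structures: the chloro member has a chlorine atom on C1, and the ethyl member has an ethyl group there. The left-hand side of each reaction is an allyl vinyl ether, in which O4 joins C3 of the allyl unit to C5 of the vinyl unit. The allyl unit has its double bond at C6-C2, the vinyl unit at C1-C5. The right-hand side is an aldehyde with C5 as its carbonyl carbon and a chain ending in an alkene. It has a new bond, C1-C2, and O4-C3 is gone. C5-O4 and C3-C6 are double bonds there, while C1-C5 and C6-C2 are single bonds. On the left-hand side the changed group sits directly on C1, a doubly bonded carbon. On the right-hand side it sits on the same atom, now a saturated carbon that holds the new bond, next to C5.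

Reaction energies are ranked with their signs, the more negative being the lower, and not ranked at 1.0 kcal/mol or less apart; for both members the reaction energy is taken between the reactant and the product, each at its lowest located minimum, right-hand side less left-hand side; what is compared throughout is the electronic reaction energy in the gas phase; structures are not part of the comparison: reactants and products are those optimised at B3LYP-D3(BJ)/def2-SVP for both levels.

At B3LYP/def2-SVP, -16.6 kcal/mol is computed as the reaction energy of the chloro member, -15.2 kcal/mol as that of the ethyl member: a difference of 1.4 kcal/mol, and the chloro member lies lower.

At B3LYP-D3(BJ)/def2-SVP the chloro member shows a reaction energy of -18.4 kcal/mol, the ethyl member one of -18.2 kcal/mol; with a difference of 0.2 kcal/mol no lower member is named.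

The ethyl member's reaction energy less the chloro member's equals the energy of an exchange on paper, in which the ethyl member's reaction runs forwards and the chloro member's backwards.

As the level changes, the chloro member's reaction energy shifts by -1.8 kcal/mol, the ethyl member's by -3.0 kcal/mol; that takes the difference from +1.4 kcal/mol to +0.2 kcal/mol: a change of 1.2 kcal/mol.

From 1,517 reactions of this class 1,479 pairs were formed and counted: the median shift of a reaction energy is 1.5 kcal/mol in size, the median change of a difference 0.7 kcal/mol; eight in ten differences change by 1.5 kcal/mol or less; 1,088 pairs can be ranked at B3LYP/def2-SVP, and at B3LYP-D3(BJ)/def2-SVP the ranking is unchanged in 931, reversed in 5 and lost, as too close, in 152; this pair was itself counted.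

In the case of one more pair from this class, take the difference at B3LYP-D3(BJ)/def2-SVP to be its value at B3LYP/def2-SVP: within 1.5 kcal/mol of that value eight times out of ten; of the 1,088 ranked pairs the ranking survives in 931; one reaction energy alone shifts by 1.5 kcal/mol in the median, at least double the 0.7 kcal/mol of a difference; the counts compare one setting with the other and give no verdict on either level.

Held against that rule, this pair's difference changes by 1.2 kcal/mol, within the rule's 1.5 kcal/mol; the chloro member lies lower at B3LYP/def2-SVP, while at B3LYP-D3(BJ)/def2-SVP no lower member can be named.

How often such an estimate holds was counted on some computed cases of the class; for further cases it may hold less often.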